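Two bonds have to be made in `CO[C:1]([CH:9]=[CH2:4])=[CH2:7].C[C:3](C)=[S:6]>>CO[C:1]1=[CH:9][CH2:4][C:3](C)(C)[S:6][CH2:7]1`: C4-C3 forms and C7-S6 forms. On the drawing no atom pair comes apart, yet C3-S6 drops to a single bond, C1-C7 drops to a single bond, C4-C9 drops to a single bond, and C9-C1 rises to a double bond. The product `COC1=CCC(C)(C)SC1` is a six-membered ring with one sulfur atom, and the methoxy group stays on a ring double bond.

As drawn, from left to right, this step is a hetero-Diels-Alder reaction of a diene with a thiocarbonyl compound.

A sceptic wants three things settled before accepting any quoted barrier. What kind of energy is it, at which level and in which medium? From which starting point is it counted? And how far does the number move when the method changes while the structures stay fixed?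

Those terms come before any number: energies are given in electronic energy at ωB97M-V/def2-TZVP//B3LYP-D3(BJ)/def2-SVP in the gas phase and a barrier is counted from the separated molecules, unless something else is named. How high, then, is the saddle point? The calculation gives a 17.0 kcal/mol barrier at ωB97M-V/def2-TZVP//B3LYP-D3(BJ)/def2-SVP in the gas phase, in electronic energy, above the separated molecules.

The two molecules also meet in a complex, a minimum of its own at the reactant end of the path. The same saddle point carries a 19.9 kcal/mol barrier at ωB97M-V/def2-TZVP//B3LYP-D3(BJ)/def2-SVP in the gas phase, in electronic energy, above the complex of the two partners. What separates the two zeros on the surface where the structures were optimised? For that gap, counted from the complex of the two partners the barrier in electronic energy at B3LYP-D3(BJ)/def2-SVP in the gas phase is 4.5 kcal/mol higher than counted from the separated molecules. One caution: in a basis of this size each partner borrows the other's basis functions once the two are close, which lowers the complex and the transition state by a few kcal/mol against the separated molecules (basis-set superposition).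

Now the method becomes the open question. Does the saddle point keep its height when only the energy evaluation changes? With the saddle point and the minima on both sides kept as optimised at B3LYP-D3(BJ)/def2-SVP, the barrier in electronic energy above the separated molecules in the gas phase comes to 9.9 kcal/mol at B3LYP-D3(BJ)/def2-SVP, 17.0 kcal/mol at ωB97X-D/6-311+G(d,p), 15.4 kcal/mol at ωB97X-D/def2-SVP, 18.4 kcal/mol at ωB97X-D/def2-TZVP and 17.0 kcal/mol at ωB97M-V/def2-TZVP.

What does each shift come to, one level at a time? Set against B3LYP-D3(BJ)/def2-SVP, ωB97X-D/def2-SVP//B3LYP-D3(BJ)/def2-SVP raises the barrier, counted from the separated molecules, by 5.5 kcal/mol; both barriers are in electronic energy in the gas phase. Next, set against B3LYP-D3(BJ)/def2-SVP, ωB97X-D/6-311+G(d,p)//B3LYP-D3(BJ)/def2-SVP raises the barrier, counted from the separated molecules, by 7.1 kcal/mol; both barriers are in electronic energy in the gas phase. Finally, set against B3LYP-D3(BJ)/def2-SVP, ωB97X-D/def2-TZVP//B3LYP-D3(BJ)/def2-SVP raises the barrier, counted from the separated molecules, by 8.5 kcal/mol; both barriers are in electronic energy in the gas phase.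

One thing remains to be asked: where does the step lead? The path ends with a -29.0 kcal/mol reaction energy at ωB97M-V/def2-TZVP//B3LYP-D3(BJ)/def2-SVP in the gas phase, in electronic energy, between the minima at the two ends of the path. The calculation also finds a -25.5 kcal/mol reaction energy at B3LYP-D3(BJ)/def2-SVP in the gas phase, in electronic energy, between the minima at the two ends of the path.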